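In `C/[N+:7]([O-:8])=[CH:2]/c1ccccc1Cl`, C2 bears one hydrogen and a phenyl ring with chlorine on the ring carbon next to the point of attachment, while its neighbour N7 bears a methyl group and a formal positive charge, and O8 on N7 bears a formal negative charge. In `C/[CH:1]=[CH:6]\C=O`, the double bond C1-C6 has a methyl group on C1 and a formyl group on C6. The product as drawn is `C[N:7]1[O:8][C@H:6](C=O)[C@H:1](C)[C@H:2]1c1ccccc1Cl`, whose five-membered ring holds N7, O8, C6, C1 and C2. Two bonds form, C2-C1 and O8-C6. C2-N7 drops to a single bond, C1-C6 drops to a single bond, and the formal charges on N7 and O8 are gone.

As drawn, from left to right, this step is a 1,3-dipolar cycloaddition of a nitrone to an alkene.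

The transition state is endo, with the formyl group s-cis to the C1-C6 double bond, and at this saddle point the reacting atoms form a ring of five atoms. The saddle point and the minima on both sides were optimised at B3LYP-D3(BJ)/def2-SVP, and every other level is a single point on those geometries. How high is the barrier at the level of the geometry? How far does that number differ at each single-point level? What does the energy of the whole step come to at each level?

For all that comes next, unless the sentence names something else, read every energy as electronic energy at B3LYP-D3(BJ)/def2-SVP in the gas phase and every barrier as measured from the separated molecules. The dispersion term of the geometry's own level comes up for a start: at B3LYP-D3(BJ)/def2-SVP, in electronic energy, the D3(BJ) dispersion term lowers the barrier, counted from the separated molecules, by 11.1 kcal/mol. Now the single points, one functional after another. To begin, from B3LYP-D3(BJ)/def2-SVP to B3LYP/6-31G(d)//B3LYP-D3(BJ)/def2-SVP the barrier, counted from the separated molecules, rises by 11.1 kcal/mol; both barriers are in electronic energy in the gas phase. On that basis set with another functional, from B3LYP-D3(BJ)/def2-SVP to M06-2X/6-31G(d)//B3LYP-D3(BJ)/def2-SVP the barrier, counted from the separated molecules, moves by 0.9 kcal/mol: the two values count as about the same; both barriers are in electronic energy in the gas phase. Two further levels remain. For the first of them, from B3LYP-D3(BJ)/def2-SVP to ωB97X-D/6-311+G(d,p)//B3LYP-D3(BJ)/def2-SVP the barrier, counted from the separated molecules, rises by 4.2 kcal/mol; both barriers are in electronic energy in the gas phase. For the second, from B3LYP-D3(BJ)/def2-SVP to ωB97M-V/def2-TZVP//B3LYP-D3(BJ)/def2-SVP the barrier, counted from the separated molecules, rises by 4.7 kcal/mol; both barriers are in electronic energy in the gas phase.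

Now the barriers themselves, in the same order of levels. The geometry's own level opens the series with a barrier of 7.5 kcal/mol at B3LYP-D3(BJ)/def2-SVP in the gas phase, in electronic energy, above the separated molecules. Next comes a barrier of 18.6 kcal/mol at B3LYP/def2-SVP//B3LYP-D3(BJ)/def2-SVP in the gas phase, in electronic energy, above the separated molecules. The series continues with a barrier of 18.6 kcal/mol at B3LYP/6-31G(d)//B3LYP-D3(BJ)/def2-SVP in the gas phase, in electronic energy, above the separated molecules. The calculation then has a barrier of 8.4 kcal/mol at M06-2X/6-31G(d)//B3LYP-D3(BJ)/def2-SVP in the gas phase, in electronic energy, above the separated molecules. Further on stands a barrier of 11.7 kcal/mol at ωB97X-D/6-311+G(d,p)//B3LYP-D3(BJ)/def2-SVP in the gas phase, in electronic energy, above the separated molecules. The series closes with a barrier of 12.2 kcal/mol at ωB97M-V/def2-TZVP//B3LYP-D3(BJ)/def2-SVP in the gas phase, in electronic energy, above the separated molecules.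

The energy of the whole step remains, taken in the same order. The series opens with a -21.5 kcal/mol reaction energy at B3LYP-D3(BJ)/def2-SVP in the gas phase, in electronic energy, between the separate, relaxed molecules of the two sides. Next comes a -12.0 kcal/mol reaction energy at B3LYP/def2-SVP//B3LYP-D3(BJ)/def2-SVP in the gas phase, in electronic energy, between the separate, relaxed molecules of the two sides. The series continues with a -13.2 kcal/mol reaction energy at B3LYP/6-31G(d)//B3LYP-D3(BJ)/def2-SVP in the gas phase, in electronic energy, between the separate, relaxed molecules of the two sides. The calculation then has a -33.6 kcal/mol reaction energy at M06-2X/6-31G(d)//B3LYP-D3(BJ)/def2-SVP in the gas phase, in electronic energy, between the separate, relaxed molecules of the two sides. Further on stands a -27.1 kcal/mol reaction energy at ωB97X-D/6-311+G(d,p)//B3LYP-D3(BJ)/def2-SVP in the gas phase, in electronic energy, between the separate, relaxed molecules of the two sides. The series closes with a -29.9 kcal/mol reaction energy at ωB97M-V/def2-TZVP//B3LYP-D3(BJ)/def2-SVP in the gas phase, in electronic energy, between the separate, relaxed molecules of the two sides.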